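Student: When somebody quotes "the barrier" for this cycloaddition, which number do they mean?

Tutor: Start with the structures as drawn. The diene `[CH2:7]=[CH:6][C:4](=[CH2:2])C` has a methyl group on C4, while its two ends, C2 and C7, are plain methylene carbons. The other molecule, `O=C1CC[CH:1]=[C:5]1Br`, is a ring of five atoms in which C5 bears the bromine and sits next to the carbonyl carbon, and C1 has one hydrogen and a ring methylene as its neighbour. In the step `C[C:4]([CH:6]=[CH2:7])=[CH2:2].O=C1CC[CH:1]=[C:5]1Br>>C[C:4]1=[CH:6][CH2:7][C@H:1]2CCC(=O)[C@@:5]2(Br)[CH2:2]1`, C7-C1 forms and C2-C5 forms. C7-C6, C4-C2 and C1-C5 each drop to a single bond, and C6-C4 rises to a double bond. The reacting atoms make a ring of six atoms at the saddle point, and its shape is endo.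

What would one say without a computer? The forecaster reasoned that the ketone next to C1-C5 makes that double bond a willing partner for the methyl-bearing diene. It thought that the bromine helps slightly by pulling electrons, but that it should also make the approach to C5 harder. The forecaster expected a strong release of energy from trading two pi bonds for two sigma bonds, and it expected the quaternary carbon to take something away from that release.

Now the numbers need a convention: what follows is electronic energy at ωB97M-V/def2-TZVP on geometries from B3LYP-D3(BJ)/def2-SVP in the gas phase wherever nothing else is named, with each barrier counted from the separated molecules. For this saddle point the calculation gives a barrier of 19.9 kcal/mol in electronic energy above the separated molecules at ωB97M-V/def2-TZVP//B3LYP-D3(BJ)/def2-SVP in the gas phase. On that height, the blind forecast of 19.0 kcal/mol for the barrier in electronic energy above the separated molecules at ωB97M-V/def2-TZVP//B3LYP-D3(BJ)/def2-SVP in the gas phase came out 0.9 kcal/mol too low, which counts as a hit. The product side lies at a reaction energy of -45.2 kcal/mol in electronic energy between the separate, relaxed molecules of the two sides at ωB97M-V/def2-TZVP//B3LYP-D3(BJ)/def2-SVP in the gas phase. The blind forecast of -36.0 kcal/mol for the reaction energy in electronic energy between the separate, relaxed molecules of the two sides at ωB97M-V/def2-TZVP//B3LYP-D3(BJ)/def2-SVP in the gas phase came out 9.2 kcal/mol too high.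

The next question is where the count begins. The two partners can meet in a complex ahead of the saddle point, and from there the same saddle point stands at a barrier of 23.4 kcal/mol in electronic energy above the complex of the two partners at ωB97M-V/def2-TZVP//B3LYP-D3(BJ)/def2-SVP in the gas phase. At the level of the geometries, counted from the complex of the two partners the barrier in electronic energy at B3LYP-D3(BJ)/def2-SVP in the gas phase is 5.1 kcal/mol higher than counted from the separated molecules. The depth of the complex is no sharp number here: in a double-zeta basis close partners borrow each other's basis functions, and that lowers both the complex and the transition state by a few kcal/mol against the separated molecules.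

The last question is what other levels make of the same geometries. Side by side, keeping the structures of the saddle point and of the minima on both sides as B3LYP-D3(BJ)/def2-SVP gave them, the barrier in electronic energy above the separated molecules in the gas phase is 12.8 kcal/mol at B3LYP-D3(BJ)/def2-SVP, 25.0 kcal/mol at B3LYP/6-31G(d), 19.4 kcal/mol at M06-2X/def2-TZVP, 14.4 kcal/mol at PBE0-D3(BJ)/def2-TZVP and 19.9 kcal/mol at ωB97M-V/def2-TZVP. Against the geometry's own level, in electronic energy in the gas phase, the change from B3LYP-D3(BJ)/def2-SVP to B3LYP/6-31G(d)//B3LYP-D3(BJ)/def2-SVP raises the barrier, counted from the separated molecules, by 12.2 kcal/mol. Likewise, in electronic energy in the gas phase, the change from B3LYP-D3(BJ)/def2-SVP to M06-2X/def2-TZVP//B3LYP-D3(BJ)/def2-SVP raises the barrier, counted from the separated molecules, by 6.6 kcal/mol. Finally, in electronic energy in the gas phase, the change from B3LYP-D3(BJ)/def2-SVP to PBE0-D3(BJ)/def2-TZVP//B3LYP-D3(BJ)/def2-SVP raises the barrier, counted from the separated molecules, by 1.5 kcal/mol.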